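`CO/[C:7]([C:5](C)=[O:3])=[C:4](\C)[CH3:2]`

A methoxy group and an acetyl group sit on C7 of the unsaturated ketone `CO/[C:7]([C:5](C)=[O:3])=[C:4](\C)[CH3:2]`, and two methyl groups sit on C4, the other end of the C4-C7 double bond. C2 is the carbon of one of these methyl groups, and H2 is one of its hydrogens. The carbonyl carbon C5 carries the oxygen O3 and a methyl group. The product is `CO/[C:7](=[C:5](\C)[OH:3])[C:4](C)=[CH2:2]`. The step drawn here, read from left to right, is a [1,5] sigmatropic shift of hydrogen from a methyl group, cis to the carbonyl group, to the oxygen of an enone or enal, giving a dienol. On the product side the O3-H2 bond is new, and the C2-H2 bond is gone. C5-O3 drops to a single bond, and O3 is a hydroxyl oxygen on C5. C7-C5 rises to a double bond, and C5 and C7 are the enol carbons of the product. C4-C7 drops to a single bond. C2-C4 rises to a double bond, and C2 is a methylene end with two hydrogens. Everything here is at B3LYP-D3(BJ)/def2-SVP in the gas phase, the geometries and harmonic frequencies too; each reaction energy is the difference between the reactant and the product, each at its lowest located minimum: what the product side has, less what the reactant side has; throughout this class one molecule becomes another. The electronic reaction energy of this step, 12.7 kcal/mol, becomes 13.3 kcal/mol with zero-point energy: the correction amounts to +0.6 kcal/mol. The correction is a change in zero-point energy, the energy that every vibration keeps even at absolute zero: as many molecules leave as entered, and what changes is how stiff the vibrations are. Taking every class together, over 14,077 computed steps in which one molecule becomes another, none larger than 26 non-hydrogen atoms, the middle one of the corrections is 0.0 kcal/mol; four in five stay between -0.9 kcal/mol and +1.8 kcal/mol; a step of an unknown class can go by its electronic reaction energy alone, give or take 1.8 kcal/mol. +0.8 kcal/mol is the median correction of 153 counted steps of this one class; four in five of them lie from +0.5 kcal/mol to +1.0 kcal/mol; the step told here stands inside that range. To estimate the reaction energy with zero-point energy of a further step of this class, add 0.8 kcal/mol to its electronic reaction energy and allow 0.3 kcal/mol, that range's farthest reach from its median; a margin here is on the correction alone, not on the reaction energy's own accuracy. This step by the coarser rule: 12.7 kcal/mol unchanged, against 13.3 kcal/mol from the calculation, a gap of 0.6 kcal/mol, inside that rule's margin of 1.8 kcal/mol. Worked with the class's median, 12.7 kcal/mol plus 0.8 kcal/mol comes to 13.5 kcal/mol, 0.2 kcal/mol from the computed 13.3 kcal/mol, inside the class's margin of 0.3 kcal/mol; the nearer estimate is the class's.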